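The drawing `CC[C:8](/[CH:6]=[N:5]/c1ccc(Br)cc1)=[N+:4]=[N-:9]>>CC[c:8]1[cH:6][n:5](-c2ccc(Br)cc2)[n:9][n:4]1` places an ethyl group on C8, a para-bromophenyl group on N5 and a single hydrogen on C6. As drawn, from left to right, this step is a ring closure of an alpha-diazoimine to a 1,2,3-triazole. The reactant is one open-chain molecule. C8 carries the ethyl group and is joined by a single bond to C6 and by a double bond to N4. N4 is joined by a second double bond to the end nitrogen N9; N4 bears a formal positive charge and N9 a formal negative charge. C6 is the imine carbon, and its double bond runs to N5, the imine nitrogen. In the drawn reactant, N5 and N9 stand unbonded at the two ends of the five-atom chain N5, C6, C8, N4, N9. One bond is drawn as new: N5-N9 forms, joining the imine nitrogen to the end nitrogen of the diazo group. N5-C6 and C8-N4 drop to single bonds, and C6-C8 rises to a double bond. The product is a neutral molecule with a new five-membered ring. N5 now bears the para-bromophenyl group along with its bonds to C6 and N9, and neither N4 nor N9 carries a formal charge. Harmonic frequencies, geometries and energies all come from B3LYP-D3(BJ)/def2-SVP; an ideal gas, 1 atm, 298.15 K; both barriers are heights above the minimum at the reactant end of the path; throughout this class one molecule passes through the saddle point. A Gibbs free energy of activation adds to the electronic barrier the changes in zero-point energy, thermal enthalpy and, times minus the temperature, entropy. A barrier of 7.9 kcal/mol in free energy stands beside this step's electronic barrier of 7.0 kcal/mol: the correction is +0.9 kcal/mol. The entropy term alone comes to +1.8 kcal/mol: a single molecule keeps its translation and nearly all its rotation on the way to the saddle point. 39 of this class's steps give a median correction of +0.8 kcal/mol; their middle four fifths span +0.2 kcal/mol to +1.1 kcal/mol; the step told here lies inside that range. Once 0.8 kcal/mol was added, the electronic barrier came within the margin, 0.6 kcal/mol, of the barrier in free energy in at least four of five counted steps; estimate a further step likewise. This step's own sum, 7.8 kcal/mol, misses the computed 7.9 kcal/mol by 0.1 kcal/mol: inside the margin.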